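`C1CC[C:5](C2CC2)([N+:1](=[O:6])[O-:8])[CH2:4]CC1`

Three bonds are on your list, H4-O8, H4-C4 and C5-N1, and here they stand in the reaction as drawn: `C1CC[C:5](C2CC2)([N+:1](=[O:6])[O-:8])[CH2:4]CC1>>[O:6]=[N:1][OH:8].C1CC[C:5](C2CC2)=[CH:4]CC1`. As drawn, from left to right, this step is a five-centre loss of nitrous acid from a nitroalkane. What do you start from? The reactant is a saturated seven-membered carbon ring in which C5 carries two substituents, a cyclopropyl ring and a nitro group bound through N1. Its ring neighbour C4 is a methylene carbon, and one of the two hydrogens on C4 is H4. Inside the nitro group, N1 carries a formal positive charge, O6 is drawn with a double bond to N1, and O8 is drawn with a single bond to N1 and a formal negative charge. Which atom takes H4? As drawn, it is O8: H4-O8 forms, while H4-C4 and C5-N1 break. What is new on the other side? C4-C5 rises to a double bond, which makes the hydrocarbon `[CH:4]1=[C:5](C2CC2)CCCCC1` a cycloheptene with the cyclopropyl ring on C5 and one hydrogen on C4. The small molecule `[O:6]=[N:1][OH:8]` is nitrous acid, with the former H4 on O8 and both N1 and O8 now uncharged. Both barriers are electronic energies in the gas phase, counted from the reactant at its lowest located minimum, on geometries from B3LYP-D3(BJ)/def2-SVP. At B3LYP-D3(BJ)/def2-SVP this step's barrier is 37.4 kcal/mol, at B3LYP-D3(BJ)/def2-TZVP 35.0 kcal/mol: a move by -2.4 kcal/mol. In its class the 94 steps computed alike have a median move of -1.6 kcal/mol; eight of ten moves range from -2.5 kcal/mol to -0.7 kcal/mol: this step lies inside that span. For a next step computed alike expect the barrier at B3LYP-D3(BJ)/def2-TZVP within 0.9 kcal/mol of its barrier at B3LYP-D3(BJ)/def2-SVP plus the class's median: for eight of ten or more of the counted steps the allowance was enough. On this step itself the barrier at B3LYP-D3(BJ)/def2-SVP lies 2.4 kcal/mol from the one at B3LYP-D3(BJ)/def2-TZVP; the median added brings it to 35.8 kcal/mol, 0.8 kcal/mol away: within the allowance. The 94 steps counted include this step.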